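Faced with `COC(=O)C[N+:7](=[CH2:1])[O-:3].CC(C)[C:2]#[CH:5]>>COC(=O)C[N:7]1[CH2:1][CH:5]=[C:2](C(C)C)[O:3]1`, the forecaster thought that neither molecule was strongly activated. The step drawn here, read from left to right, is a 1,3-dipolar cycloaddition of a nitrone to an alkyne. Partner A is `[CH2:1]=[N+:7]([O-:3])CC(=O)OC`, which bears C1, O3 and N7, and partner B is `[CH:5]#[C:2]C(C)C`, which bears C2 and C5.

What can be read off the drawing before anything is computed? N7 carries the positive formal charge and O3 the negative one, and N7 also bears a methylene group that carries the ester group. C1 is the methylene end of the nitrone. On the alkyne, C5 carries one hydrogen and C2 carries the isopropyl group. Two bonds must form, C1-C5 and O3-C2, and a five-membered ring closes. Around that ring, N7 is bonded to C1 and O3, C1 to C5, and C5 to C2, and C2 is bonded back to O3. C1-N7 drops to a single bond, and the triple bond C5-C2 of the drawing stands as a double bond in the product.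

What would somebody with only these structures say about the height of the climb? The forecaster reasoned that an unactivated pair would face an ordinary barrier, and it thought that the stiff pi bond of the alkyne would add to that barrier. What should the two new bonds look like at the top? The forecaster expected C1-C5 to form more fully, because the terminal C5 would be open and because it mistook C1 for the more nucleophilic end, which in a nitrone is the oxygen. It expected O3-C2 to stay noticeably longer, because the isopropyl group on C2 would hold the oxygen back. Where on the path should the top lie? The forecaster concluded that both partial bonds would still be distant from their final lengths. It reasoned that the alkyne would have only begun to bend, so the transition state should sit early on the path.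

What has to be settled before any length can mean something? The structure must be a saddle point, and the optimised one has a single imaginary frequency of 416i cm-1. Is there an intermediate to reckon with on the way to the ring? The path runs in one stage.

What, then, does the carbon-carbon contact measure? The saddle point has C1-C5 measuring 2.18 Å at the transition state. The forecast of 2.15 Å for C1-C5 was 0.03 Å too short, which counts as a hit. And the carbon-oxygen contact? The same structure has O3-C2 measuring 2.21 Å. The forecast of 2.35 Å for O3-C2 was 0.14 Å too long, which counts as a hit. For scale, the finished ring has C1-C5 measuring 1.51 Å at the product end of the path and O3-C2 measuring 1.37 Å. How is the imaginary motion shared between the two contacts? C1-C5 makes up 69% of the stretching of the two forming bonds in the imaginary mode, and O3-C2 makes up 31% of the stretching of the two forming bonds in the imaginary mode.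

A distance says nothing directly about bonding, so the bond orders have to be asked for next. Charges are IAO charges and bond orders are Wiberg bond orders in the IAO basis, at B3LYP-D3(BJ)/def2-SVP. The calculation assigns a bond order of 0.35 for C1-C5 at the transition state and a bond order of 0.26 for O3-C2. How far have these bonds come along their way? C1-C5 stands at 34% of its change in bond order, and O3-C2 stands at 25% of its change in bond order. On average the two forming bonds stand at 30% of their change in bond order. As to the position of the saddle point on the path, the blind forecast that the transition state would be early holds: this is an early transition state.

Do the charges shift at the atoms that meet? For the nitrone oxygen, the path opens with a charge of -0.50 e on O3 at the reactant end of the path, and the saddle point carries a charge of -0.46 e on O3 at the transition state. For the alkyne carbon that receives it, the path opens with a charge of -0.02 e on C2 at the reactant end of the path, and the saddle point carries a charge of 0.02 e on C2 at the transition state. Where do the frontier orbitals lie? The calculation places the HOMO of partner B at -7.3 eV at B3LYP-D3(BJ)/def2-SVP and the LUMO of partner A at -0.9 eV at B3LYP-D3(BJ)/def2-SVP. The opposite pairing draws on the HOMO of partner A at -6.3 eV at B3LYP-D3(BJ)/def2-SVP and the LUMO of partner B at 1.0 eV at B3LYP-D3(BJ)/def2-SVP. Which pairing has the narrower gap? The gap from the HOMO of partner B to the LUMO of partner A at B3LYP-D3(BJ)/def2-SVP, 6.4 eV, is smaller than the gap from the HOMO of partner A to the LUMO of partner B at B3LYP-D3(BJ)/def2-SVP, 7.3 eV.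

That leaves the energy, and a convention has to come first: energies are given in electronic energy at ωB97M-V/def2-TZVP//B3LYP-D3(BJ)/def2-SVP in the gas phase and a barrier is counted from the separated molecules, unless something else is named. Where does the whole step end? It comes with a reaction energy of -55.3 kcal/mol in electronic energy between the separate, relaxed molecules of the two sides at ωB97M-V/def2-TZVP//B3LYP-D3(BJ)/def2-SVP in the gas phase. What does reshaping the two molecules cost on the way up? The electronic distortion energy of partner B at B3LYP-D3(BJ)/def2-SVP in the gas phase, 8.8 kcal/mol, is smaller than that of partner A, 13.2 kcal/mol. What comes back when they meet? The 13.2 kcal/mol of electronic energy to distort partner A, the 8.8 kcal/mol of electronic energy to distort partner B and the electronic interaction energy of -18.1 kcal/mol between them add up to the barrier of 3.9 kcal/mol in electronic energy above the separated molecules at B3LYP-D3(BJ)/def2-SVP in the gas phase. Does a surrounding medium matter for this climb? At B3LYP-D3(BJ)/def2-SVP, in electronic energy, the SMD (solvation model based on density) continuum model of toluene in place of the gas phase raises the barrier, counted from the separated molecules, by 2.4 kcal/mol. At B3LYP-D3(BJ)/def2-SVP, in electronic energy, the SMD (solvation model based on density) continuum model of acetonitrile in place of the gas phase raises the barrier, counted from the separated molecules, by 4.4 kcal/mol. How much does the gas-phase answer depend on the choice of functional and basis set? Level after level on the same structures (the saddle point and the minima on both sides, from B3LYP-D3(BJ)/def2-SVP), the barrier in electronic energy above the separated molecules in the gas phase reads 3.9 kcal/mol at B3LYP-D3(BJ)/def2-SVP, 2.8 kcal/mol at B3LYP-D3(BJ)/6-31G(d), 5.7 kcal/mol at M06-2X/6-31G(d), 7.2 kcal/mol at ωB97X-D/def2-SVP and 9.8 kcal/mol at ωB97M-V/def2-TZVP. The blind forecast of 15.0 kcal/mol for the barrier in electronic energy above the separated molecules at ωB97M-V/def2-TZVP//B3LYP-D3(BJ)/def2-SVP in the gas phase was 5.2 kcal/mol too high.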